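In the drawing `C[C:3](=[O:2])[N:7](c1ccncc1)[Si:4](C)(C)C>>C/[C:3]([O:2][Si:4](C)(C)C)=[N:7]\c1ccncc1`, N7 bears three groups: the acetyl group through its carbonyl carbon C3, a pyridine ring through the ring carbon opposite the ring nitrogen, and a trimethylsilyl group through Si4.

As drawn, from left to right, this step is a 1,3-shift of a silyl group from nitrogen to oxygen.

The molecule on the left is a silylated amide, with silicon on the amide nitrogen. Its oxygen O2 is a carbonyl oxygen with C3 as its one neighbour, and C3 carries a methyl group beside O2 and N7. The reacting atoms on this side run in the chain Si4, N7, C3, O2. The molecule on the right is a silyl imidate, an isomer of the molecule on the left, and its reacting atoms run in the chain N7, C3, O2, Si4. O2 links C3 and Si4 there, and N7 has two neighbours, C3 and the pyridine ring. Each side is neutral, with no formal charge on any atom. The new bond is Si4-O2, and the bond that is gone is Si4-N7. N7-C3, single on the left, rises to a double bond. C3-O2, double on the left, drops to a single bond.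

A reaction energy is the difference between the reactant and the product, each at its lowest located minimum; one set of geometries, optimised at B3LYP-D3(BJ)/def2-SVP, serves both levels; the comparison is of electronic energies in the gas phase. This step's reaction energy is 0.8 kcal/mol at B3LYP-D3(BJ)/def2-SVP and -0.8 kcal/mol at ωB97M-V/def2-TZVP: the reaction energy shifts by -1.6 kcal/mol; so the reaction energy changes sign with the level. Over 198 counted steps of this class, the same change of level shifts the reaction energy by -1.7 kcal/mol in the median, by -2.9 kcal/mol to -1.3 kcal/mol in eight of ten; this step is among those counted and lies inside that span. Given a further step of the class, the class's rule gives its reaction energy at ωB97M-V/def2-TZVP as the one at B3LYP-D3(BJ)/def2-SVP less 1.7 kcal/mol, usually to within 1.2 kcal/mol, that span's farthest reach from its median; what the margin covers is the shift's spread among the counted steps, not the error of either level. On this step: 0.8 kcal/mol less 1.7 kcal/mol gives -0.9 kcal/mol; the calculation at ωB97M-V/def2-TZVP has -0.8 kcal/mol; 0.1 kcal/mol apart, inside the margin.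

How often such an estimate holds was counted on some computed cases of the class; for further cases it may hold less often.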